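In `C/[CH:8]=[CH:3]/C(F)(F)F.FC(F)(F)[C:1](=[O:10])[O:9][OH:5]>>C[C@H:8]1[C@H:3](C(F)(F)F)[O:5]1.FC(F)(F)[C:1]([OH:10])=[O:9]`, three bonds have to be made, C8-O5, C3-O5 and H5-O10, and two have to be broken, O5-H5 and O5-O9.

As drawn, from left to right, this step is an epoxidation of an alkene by a peracid (the Prilezhaev reaction).

What does the alkene carry at its reacting atoms? The alkene is `C/[CH:8]=[CH:3]/C(F)(F)F`, and its double bond joins C8 and C3. C8 bears a methyl group and one hydrogen. C3 bears a trifluoromethyl group and one hydrogen. The methyl and trifluoromethyl groups are drawn trans across the double bond.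

How is the peracid built? The peracid is `[O:10]=[C:1]([O:9][OH:5])C(F)(F)F`. C1 bears a trifluoromethyl group, a double bond to O10 and a single bond to O9. O9 is joined to O5, and O5 carries H5.

Which oxygen passes to the alkene? That oxygen is O5, the one that carries H5. Both O5-O9 and O5-H5 break, and O5 forms its new bonds to C8 and C3. C8-C3 drops to a single bond.

What happens in the part of the peracid left behind? O9 stays on C1, and O9-C1 rises to a double bond. C1-O10 drops to a single bond. H5 is taken up by O10, in the new H5-O10 bond.

What is new in the products? `C[C@@H:8]1[O:5][C@H:3]1C(F)(F)F` is an epoxide, with a three-membered ring of O5, C8 and C3; C8 now bears O5, the methyl group and one hydrogen, and C3 bears O5, the trifluoromethyl group and one hydrogen. `O=C(O)C(F)(F)F` is trifluoroacetic acid.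

Counted from the separated molecules: electronic energies, gas phase, geometries from B3LYP-D3(BJ)/def2-SVP throughout. 10.6 kcal/mol at B3LYP-D3(BJ)/def2-SVP, 21.6 kcal/mol at ωB97M-V/def2-TZVP: this step's barrier moves by +11.0 kcal/mol between the two. Over 149 steps of the class, computed alike, that change has a median of +12.4 kcal/mol; its middle eight tenths run from +10.9 kcal/mol to +13.4 kcal/mol: this step lies inside that span. In eight of ten or more of these steps the class's median, added to the barrier at B3LYP-D3(BJ)/def2-SVP, gave the barrier at ωB97M-V/def2-TZVP to within 1.5 kcal/mol: on a next step of the class computed alike allow for that much. For this step the sum is 23.0 kcal/mol and the barrier at ωB97M-V/def2-TZVP 21.6 kcal/mol: 1.4 kcal/mol apart, within the allowance.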